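Look with me at what is drawn, group by group. The reactant is `[H]/N=C(/C)C1C[CH:4]1[C:8](=O)[NH2:9]`. You see a ring of three carbons. One ring carbon carries the imine group with its methyl group; the neighbouring ring carbon, C4, carries a primary amide. The carbonyl carbon of that amide is C8, its nitrogen is N9, and H9 is one of the two hydrogens on N9.

Now the products: `[H]/N=C(/C)C1C[CH2:4]1` and `[NH:9]=[C:8]=O`. What has happened? The amide group has left the ring as a small molecule of its own, and C4 holds a hydrogen where C8 used to be. Read the whole step as `[H]/N=C(/C)C1C[CH:4]1[C:8](=O)[NH2:9]>>[H]/N=C(/C)C1C[CH2:4]1.O=[C:8]=[NH:9]`.

Which bonds must change? C4-C8 breaks, and with it the link between the ring and the carbonyl carbon is gone. N9-H9 breaks. C4-H9 forms. In the drawing, C8-N9 rises to a double bond. The imine group, the methyl group and the other two ring carbons appear unchanged on both sides of the arrow.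

What shape does the saddle point take? The reacting atoms C4, C8, N9 and H9 form a ring of four atoms there: H9 passes from N9 across to C4 while C8 lets go of C4.

So here are the open questions. How high is the barrier for such a transfer of hydrogen across four atoms? And how does that number depend on the level you ask? First the convention, which you need once: what follows is electronic energy at B3LYP-D3(BJ)/def2-SVP in the gas phase wherever nothing else is named, with each barrier counted from the minimum at the reactant end of the path.

The geometries come from that level, and on those geometries it yields a barrier of 76.5 kcal/mol in electronic energy above the minimum at the reactant end of the path at B3LYP-D3(BJ)/def2-SVP in the gas phase. For the two ends of the path you get a reaction energy of 14.8 kcal/mol in electronic energy between the minima at the two ends of the path at B3LYP-D3(BJ)/def2-SVP in the gas phase.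

Now keep the same geometries and put the same question to the other levels, one after another. Start with the one whose name stands closest. It gives a barrier of 77.1 kcal/mol in electronic energy above the minimum at the reactant end of the path at B3LYP/def2-SVP//B3LYP-D3(BJ)/def2-SVP in the gas phase. How does that compare? You can read it this way: set against B3LYP-D3(BJ)/def2-SVP, B3LYP/def2-SVP//B3LYP-D3(BJ)/def2-SVP moves the barrier, counted from the minimum at the reactant end of the path, by 0.6 kcal/mol, which counts as about the same, both in electronic energy in the gas phase. The reaction energy here comes out as a reaction energy of 13.3 kcal/mol in electronic energy between the minima at the two ends of the path at B3LYP/def2-SVP//B3LYP-D3(BJ)/def2-SVP in the gas phase.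

Next comes a level with another name in both of its parts, and you find a barrier of 79.1 kcal/mol in electronic energy above the minimum at the reactant end of the path at M06-2X/def2-TZVP//B3LYP-D3(BJ)/def2-SVP in the gas phase. As for the shift, set against B3LYP-D3(BJ)/def2-SVP, M06-2X/def2-TZVP//B3LYP-D3(BJ)/def2-SVP raises the barrier, counted from the minimum at the reactant end of the path, by 2.7 kcal/mol, both in electronic energy in the gas phase. Beside it stands a reaction energy of 14.0 kcal/mol in electronic energy between the minima at the two ends of the path at M06-2X/def2-TZVP//B3LYP-D3(BJ)/def2-SVP in the gas phase.

One level remains. For the two ends of the path it gives a reaction energy of 14.4 kcal/mol in electronic energy between the minima at the two ends of the path at ωB97M-V/def2-TZVP//B3LYP-D3(BJ)/def2-SVP in the gas phase. For the climb to the saddle point you have a barrier of 79.0 kcal/mol in electronic energy above the minimum at the reactant end of the path at ωB97M-V/def2-TZVP//B3LYP-D3(BJ)/def2-SVP in the gas phase. And the shift? Here set against B3LYP-D3(BJ)/def2-SVP, ωB97M-V/def2-TZVP//B3LYP-D3(BJ)/def2-SVP raises the barrier, counted from the minimum at the reactant end of the path, by 2.5 kcal/mol, both in electronic energy in the gas phase.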